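`c1ccc(/[CH:3]=[CH:5]\[CH2:6][SiH3:7])cc1`

Start with the groups as drawn. C3 carries a phenyl ring and one hydrogen, C5 carries one hydrogen, and C6 carries two hydrogens and the silyl group, whose silicon, Si7, bears three hydrogens. Written out, the step is `c1ccc(/[CH:3]=[CH:5]\[CH2:6][SiH3:7])cc1>>c1ccc([C@H:3]([SiH3:7])[CH:5]=[CH2:6])cc1`. As drawn, from left to right, this step is a 1,3-silyl shift of an allylsilane.

The reactant has a chain of three carbons on the phenyl ring: C3 is joined directly to the ring, C5 is the middle carbon, and C6 is the chain end. C3 and C5 share the double bond, drawn cis, with the phenyl ring and C6 on the same side. C6 is a methylene carbon and the one chain carbon joined to silicon. The reactant has no stereocentre, and neither side carries a formal charge.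

The changes lie among Si7, C3, C5 and C6. Si7-C6 breaks. Si7-C3 forms. C5-C3 drops to a single bond. C6-C5 rises to a double bond. The three hydrogens stay on Si7, and each of C3, C5 and C6 keeps its hydrogen count from one side to the other. The phenyl ring stays on C3 and its own bonds are untouched.

New in the product is a terminal vinyl group made of C5 and C6, attached to C3 through C5. C3 is now a saturated carbon bearing the phenyl ring, Si7, C5 and one hydrogen. Those are four different groups, so C3 is a stereocentre, drawn as one enantiomer.

The geometries come from B3LYP-D3(BJ)/def2-SVP; the barriers, electronic energies in the gas phase, count from the reactant at its lowest located minimum. The barrier of this step: 49.7 kcal/mol at B3LYP/def2-SVP; 48.6 kcal/mol at B3LYP-D3(BJ)/def2-SVP; the move, -1.1 kcal/mol. For that change the class's median is -1.9 kcal/mol over 34 steps computed alike; eight of ten lie between -2.8 kcal/mol and -0.3 kcal/mol; this step lies inside that span. Add the class's median to a barrier at B3LYP/def2-SVP: in eight of ten or more of these steps the sum lay within 1.6 kcal/mol of the barrier at B3LYP-D3(BJ)/def2-SVP; on a next step of the class allow for as much. Tried on this step: 47.8 kcal/mol expected, 48.6 kcal/mol found at B3LYP-D3(BJ)/def2-SVP: off by 0.8 kcal/mol, inside the allowance.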